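How high is the barrier of the step `C[C:7](=[O:3])[CH:4]=[C:10]=[O:2].COCC[CH:6]=[O:8]>>COCC[C@@H:6]1[O:3][C:7](C)=[CH:4][C:10](=[O:2])[O:8]1`, how long are its two new bonds at the transition state, and where on the path does that state sit?

The forecaster saw the structures and the bonds that change, and it saw no number of the calculation. The drawing is therefore the place to start. The step drawn here, read from left to right, is a [4+2] cycloaddition of an alpha-oxoketene with a carbonyl compound to a 1,3-dioxin-4-one. Partner A is `C[C:7](=[O:3])[CH:4]=[C:10]=[O:2]`, which bears O2, O3, C4, C7 and C10, and partner B is `COCC[CH:6]=[O:8]`, which bears C6 and O8.

In partner A, C7 bears a methyl group and the ketone oxygen O3, and C4 links C7 to the ketene carbon C10, which carries O2. In partner B, C6 is the aldehyde carbon, doubly bonded to O8, and its chain ends in a methoxy group. Two bonds form, O3-C6 and C10-O8. The drawn product holds a six-membered ring with two oxygen atoms. C7-C4 rises to a double bond. O3-C7 drops to a single bond, C4-C10 drops to a single bond and C6-O8 drops to a single bond.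

The forecaster reasoned that C10 would be strongly electrophilic. It reasoned that the cumulated carbonyl and the conjugated acetyl group would make it so. The forecaster pictured a lone pair of O8 attacking C10 readily. The forecaster judged that O3 would be the less nucleophilic oxygen of a ketone and that C6 would be only moderately electrophilic. It expected O3-C6 to stay long at the transition state, and it expected C10-O8 to be the tighter contact. The forecaster reasoned that ring formation would be exothermic and that the distortion of partner A would be small. It inferred a barrier from those two points, and it expected the transition state to sit early on the path.

Now the calculation, beginning with the geometry. The optimised saddle point has O3-C6 at 2.35 Å at the transition state. The forecast of 2.30 Å for O3-C6 came out 0.05 Å too short, which counts as a hit. For comparison, the same bond has O3-C6 at 1.43 Å at the product end of the path. The second new bond appears in the optimised saddle point as C10-O8 at 2.09 Å at the transition state. The forecast of 1.85 Å for C10-O8 came out 0.24 Å too short. The ring of the product has C10-O8 at 1.38 Å at the product end of the path.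

Bond orders give the next view of the same structure. The bond orders are of Wiberg's kind, in the IAO basis and the charges are IAO charges, at B3LYP-D3(BJ)/def2-SVP. The two new bonds at the saddle point carry O3-C6 with a bond order of 0.10 at the transition state and C10-O8 with a bond order of 0.21. Inside partner A the same structure shows C7-C4 with a bond order of 1.16, O3-C7 with a bond order of 1.67 and C4-C10 with a bond order of 1.49. The carbonyl groups at C6 and C10 show C6-O8 with a bond order of 1.75 and C10-O2 with a bond order of 2.04. On the scale of the whole step, O3-C6 stands at 9% of its change in bond order, and C10-O8 stands at 21% of its change in bond order. On average the two forming bonds stand at 15% of their change in bond order. The blind forecast that the transition state would be early holds: this is an early transition state.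

Charge comes next. Across the two molecules, partner A has taken up 0.09 e of charge at the transition state, and partner B has given up 0.09 e of charge at the transition state.

The energies close the answer. Barriers are counted from the complex of the two partners; unless something else is named they are given in electronic energy, in the gas phase, at ωB97M-V/def2-TZVP//B3LYP-D3(BJ)/def2-SVP. Deforming the molecules to their saddle-point shapes gives an electronic distortion energy of partner A of 12.1 kcal/mol at B3LYP-D3(BJ)/def2-SVP in the gas phase. The aldehyde's share of that deformation is an electronic distortion energy of partner B of 3.5 kcal/mol at B3LYP-D3(BJ)/def2-SVP in the gas phase. Against these costs stands an electronic interaction energy of -18.3 kcal/mol between the two distorted partners at the transition state at B3LYP-D3(BJ)/def2-SVP in the gas phase. The step as a whole carries a reaction energy of -28.1 kcal/mol in electronic energy between the minima at the two ends of the path at ωB97M-V/def2-TZVP//B3LYP-D3(BJ)/def2-SVP in the gas phase.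

Last comes the height of the barrier. On the geometries optimised at B3LYP-D3(BJ)/def2-SVP, the saddle point's and those of the minima on both sides, the barrier in electronic energy above the complex of the two partners in the gas phase comes to 4.3 kcal/mol at B3LYP-D3(BJ)/def2-SVP, 6.4 kcal/mol at B3LYP-D3(BJ)/def2-TZVP, 8.4 kcal/mol at ωB97X-D/6-311+G(d,p), 8.5 kcal/mol at ωB97X-D/def2-TZVP and 7.9 kcal/mol at ωB97M-V/def2-TZVP. The blind forecast of 12.0 kcal/mol for the barrier in electronic energy above the complex of the two partners at ωB97M-V/def2-TZVP//B3LYP-D3(BJ)/def2-SVP in the gas phase came out 4.1 kcal/mol too high.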